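`CN(C)C(=O)[C:8]1=[CH:7][C@@H:6](C)[O:2]1>>CN(C)C(=O)[C:8](/[CH:7]=[CH:6]/C)=[O:2]`

`C[Si](C)(C)C[C:8]1=[CH:7][C@H:6](C)[O:2]1>>C[Si](C)(C)C[C:8](/[CH:7]=[CH:6]/C)=[O:2]`

One class holds both reactions shown: taken from left to right as drawn, either one is a four-electron ring opening of a 2H-oxete.

Same skeleton on both left-hand sides: a four-membered ring of one oxygen and three carbons, with a methyl group on the saturated ring carbon. In labels, the ring runs O2, C6, C7, C8 and back to O2, with the double bond between C8 and C7 and the methyl group on C6. Each right-hand side has no ring: it's an open-chain ketone with its carbonyl carbon at C8 and the methyl group at the chain end on C6. The bond changes are identical in both reactions. O2-C6 breaks. O2-C8 rises to a double bond. C8-C7 drops to a single bond. C7-C6 rises to a double bond.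

One group differs, and it stands on C8 on both sides of the arrow: directly on an atom whose bonds change. In the dimethylcarbamoyl member, an amide carbonyl carbon bearing a dimethylamino nitrogen is bonded to C8, which puts two carbonyl groups on neighbouring carbons on the right-hand side. In the (trimethylsilyl)methyl member, a methylene carbon is bonded to C8 and carries the trimethylsilyl group, with silicon two bonds from C8.

In the solvent model no structure is relaxed again: reactants and products stand as optimised in the gas phase; for both members the reaction energy is taken between the reactant and the product, each at its lowest located minimum, right-hand side less left-hand side; which member has the lower, that is the more negative, reaction energy is said only for differences above 1.0 kcal/mol; only the medium changes; the reaction energies stay electronic and at B3LYP-D3(BJ)/def2-SVP.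

For the reaction energy in the gas phase the calculation returns -27.5 kcal/mol for the dimethylcarbamoyl member and -28.2 kcal/mol for the (trimethylsilyl)methyl member: a difference of 0.7 kcal/mol, too close to call.

In a conductor-like polarizable continuum model of acetonitrile the dimethylcarbamoyl member shows a reaction energy of -27.7 kcal/mol, the (trimethylsilyl)methyl member one of -30.3 kcal/mol: the (trimethylsilyl)methyl member is lower in reaction energy by 2.6 kcal/mol.

Subtracting the dimethylcarbamoyl member's reaction energy from the (trimethylsilyl)methyl member's gives the energy of a formal exchange: the (trimethylsilyl)methyl member's reaction forwards, the dimethylcarbamoyl member's backwards.

On going from the gas phase to the conductor-like model of acetonitrile the reaction energy of the dimethylcarbamoyl member shifts by -0.2 kcal/mol, the one of the (trimethylsilyl)methyl member by -2.1 kcal/mol: the difference goes from -0.7 kcal/mol to -2.6 kcal/mol, a change of 1.9 kcal/mol.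

For 368 counted pairs from 264 reactions of the class, signs aside, the median is 1.0 kcal/mol for a reaction energy's shift and 0.6 kcal/mol for a difference's change, and 1.1 kcal/mol bounds the change in eight pairs out of ten; 303 pairs can be ranked in the gas phase, and in the conductor-like model of acetonitrile the ranking is unchanged in 289, reversed in none and lost, as too close, in 14; the pairs counted for the class include this pair.

If a further pair from the class is to be judged, take the difference in the conductor-like model of acetonitrile to be its value in the gas phase: within 1.1 kcal/mol of that value eight times out of ten; in 289 of the 303 ranked pairs the lower member stays the same; single reaction energies are shifted more, but less than twice as much: 1.0 kcal/mol against 0.6 kcal/mol in the median; the accuracy of the continuum model is not what these counts test.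

In this pair the difference changes by 1.9 kcal/mol, outside the rule's 1.1 kcal/mol; no ranking can be given in the gas phase; in the conductor-like model of acetonitrile the (trimethylsilyl)methyl member is the lower.

How often such an estimate holds was counted on some computed cases of the class; for further cases it may hold less often.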